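Bonds to make in `COC(=O)C[N+:7](=[CH2:1])[O-:9].CO/[CH:3]=[CH:4]/C#N>>COC(=O)C[N:7]1[CH2:1][C@H:3](OC)[C@@H:4](C#N)[O:9]1`: C1-C3 and O9-C4. C1-N7 drops to a single bond. C3-C4 drops to a single bond. Reading the drawing, N7 carries a positive formal charge in the reactant and O9 a negative one, and the product shows neither charge. N7 keeps its side chain, a methylene carrying the methyl ester group. On the alkene, C3 bears the methoxy group and C4 the cyano group. C1 is joined to C3 and O9 to C4, so the new ring runs N7, C1, C3, C4, O9 and has five atoms. C3 and C4 end up as stereocentres in the product. The step drawn here, read from left to right, is a 1,3-dipolar cycloaddition of a nitrone to an alkene. The transition state of this path is exo, with the cyano group as the reference group.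

Questions for later me: how high is the climb to that saddle point? One saddle point, several honest numbers: which kind of energy stands behind each one, and how far apart do they lie? And where does the step land once past it?

Baseline for these notes: the level is ωB97M-V/def2-TZVP//B3LYP-D3(BJ)/def2-SVP in the gas phase, the energies are given in electronic energy and a barrier is counted from the separated molecules, unless something else is named. Start with the bare electronic energy, where this saddle point has a barrier that comes to 17.9 kcal/mol in electronic energy above the separated molecules at ωB97M-V/def2-TZVP//B3LYP-D3(BJ)/def2-SVP in the gas phase. Zero-point energy comes in next, and the saddle point then has a barrier that comes to 18.6 kcal/mol in electronic energy with zero-point energy above the separated molecules at ωB97M-V/def2-TZVP//B3LYP-D3(BJ)/def2-SVP in the gas phase. Going from electronic energy to electronic energy with zero-point energy at B3LYP-D3(BJ)/def2-SVP in the gas phase moves the barrier, counted from the separated molecules, by 0.7 kcal/mol: the two values count as about the same.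

The enthalpy of activation is the heat content of the transition state minus that of the separated reactants, with zero-point and thermal energy included. Thermal terms are in now, and the step has a barrier that comes to 18.2 kcal/mol in enthalpy above the separated molecules at ωB97M-V/def2-TZVP//B3LYP-D3(BJ)/def2-SVP in the gas phase. Going from electronic energy to enthalpy at B3LYP-D3(BJ)/def2-SVP in the gas phase moves the barrier, counted from the separated molecules, by 0.3 kcal/mol: the two values count as about the same.

Now the free energy, with every mode treated harmonically. The same saddle point has a barrier that comes to 31.4 kcal/mol in free energy (harmonic, 1 atm) above the separated molecules at ωB97M-V/def2-TZVP//B3LYP-D3(BJ)/def2-SVP in the gas phase. Going from electronic energy to free energy (harmonic, 1 atm) at B3LYP-D3(BJ)/def2-SVP in the gas phase raises the barrier, counted from the separated molecules, by 13.5 kcal/mol.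

The low modes are the next thing to vary. Treated after Grimme, they give the step a barrier that comes to 32.2 kcal/mol in free energy (low modes after Grimme, 1 atm) above the separated molecules at ωB97M-V/def2-TZVP//B3LYP-D3(BJ)/def2-SVP in the gas phase. Going from electronic energy to free energy (low modes after Grimme, 1 atm) at B3LYP-D3(BJ)/def2-SVP in the gas phase raises the barrier, counted from the separated molecules, by 14.3 kcal/mol.

That leaves the standard state. With the standard state changed, the harmonic treatment gives a barrier that comes to 29.5 kcal/mol in free energy (harmonic, 1 M) above the separated molecules at ωB97M-V/def2-TZVP//B3LYP-D3(BJ)/def2-SVP in the gas phase. Its counterpart with Grimme's low modes has a barrier that comes to 30.3 kcal/mol in free energy (low modes after Grimme, 1 M) above the separated molecules at ωB97M-V/def2-TZVP//B3LYP-D3(BJ)/def2-SVP in the gas phase.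

So much for the climb. Now where the step leads, with the ring closed and both new bonds in place. The step has a reaction energy of -9.7 kcal/mol in electronic energy between the minima at the two ends of the path at B3LYP-D3(BJ)/def2-SVP in the gas phase. The path has a reaction energy of -18.2 kcal/mol in electronic energy between the minima at the two ends of the path at ωB97M-V/def2-TZVP//B3LYP-D3(BJ)/def2-SVP in the gas phase.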